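Two bonds have to be made in `C=C[N:8]=[N+:9]=[N-:7].c1cc(C[C:5]#[CH:1])co1>>C=C[n:8]1[n:9][n:7][cH:1][c:5]1Cc1ccoc1`: the new bonds N8-C5 and N7-C1. The drawing shows no bond that breaks outright. As drawn, from left to right, this step is a 1,3-dipolar cycloaddition of an azide to an alkyne.

Read the left side the way you read a bottle label. In the azide chain, N8 carries the vinyl group, N9 stands in the middle and N7 is the end nitrogen. In the other molecule, C1 is the end carbon of the triple bond and still carries its hydrogen, while C5 carries the methylene group that links to the furan ring. N8 joins C5 and N7 joins C1, so the vinyl group and the methylene group end up on neighbouring ring atoms. The product has a five-membered ring holding three nitrogens and two carbons, and the furan ring is drawn alike on both sides.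

A barrier always belongs to some level. The saddle point and the minima on both sides were optimised at B3LYP-D3(BJ)/def2-SVP in the gas phase, and every other level here is a single point on those geometries. What happens to the barrier on leaving that level for B3LYP/def2-SVP? What happens on going to PBE0-D3(BJ)/def2-TZVP? And how high is the barrier at each of the three? Unless the sentence names something else, read every energy as electronic energy at B3LYP-D3(BJ)/def2-SVP in the gas phase and every barrier as measured from the separated molecules.

The level with the same basis set comes up for the first look. Going from B3LYP-D3(BJ)/def2-SVP to B3LYP/def2-SVP//B3LYP-D3(BJ)/def2-SVP, in electronic energy in the gas phase, raises the barrier, counted from the separated molecules, by 6.9 kcal/mol. The remaining single point has a functional and a basis set of its own. Going from B3LYP-D3(BJ)/def2-SVP to PBE0-D3(BJ)/def2-TZVP//B3LYP-D3(BJ)/def2-SVP, in electronic energy in the gas phase, raises the barrier, counted from the separated molecules, by 3.4 kcal/mol.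

With those shifts in hand, the heights themselves can be read in the same order. A chemist planning this step starts from the geometry's own level, where the calculation has a barrier that comes to 12.4 kcal/mol in electronic energy above the separated molecules at B3LYP-D3(BJ)/def2-SVP in the gas phase. The single point with the same basis set brings a barrier that comes to 19.3 kcal/mol in electronic energy above the separated molecules at B3LYP/def2-SVP//B3LYP-D3(BJ)/def2-SVP in the gas phase. The remaining single point brings a barrier that comes to 15.8 kcal/mol in electronic energy above the separated molecules at PBE0-D3(BJ)/def2-TZVP//B3LYP-D3(BJ)/def2-SVP in the gas phase.

Now the other end of the path, the product set against the starting molecules. The geometry's own level has a reaction energy that comes to -72.8 kcal/mol in electronic energy between the separate, relaxed molecules of the two sides at B3LYP-D3(BJ)/def2-SVP in the gas phase. The single point with the same basis set shows a reaction energy that comes to -65.9 kcal/mol in electronic energy between the separate, relaxed molecules of the two sides at B3LYP/def2-SVP//B3LYP-D3(BJ)/def2-SVP in the gas phase. The remaining single point shows a reaction energy that comes to -75.8 kcal/mol in electronic energy between the separate, relaxed molecules of the two sides at PBE0-D3(BJ)/def2-TZVP//B3LYP-D3(BJ)/def2-SVP in the gas phase. Outside that comparison, ωB97M-V/def2-TZVP, which benchmarks usually find more accurate, gives this step a barrier of 19.1 kcal/mol and a reaction energy of -72.6 kcal/mol on the same geometries.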